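`Fc1cc(F)cc([C:1]2=[CH:3][C@@H:8]3O[C@H:9]2[CH:7]=[CH:4]3)c1>>Fc1cc(F)cc([C:1]#[CH:3])c1.o1[cH:8][cH:4][cH:7][cH:9]1`

`CC(C)(C)[C:1]1=[CH:3][C@H:8]2O[C@@H:9]1[CH:7]=[CH:4]2>>CC(C)(C)[C:1]#[CH:3].o1[cH:8][cH:4][cH:7][cH:9]1`

One class holds both reactions shown: taken from left to right as drawn, either one is a retro-Diels-Alder loss of an alkyne from a 7-oxanorbornadiene to a furan.

The 3,5-difluorophenyl member and the tert-butyl member share one core on the left-hand side: a six-membered carbon ring, C1, C3, C8, C4, C7, C9, with an oxygen atom bridging C8 and C9. Both give furan on the right-hand side, its ring made of that oxygen with C8, C4, C7 and C9. The left-hand side of each reaction is a single bicyclic molecule; the right-hand side is two separate molecules, the furan and a terminal alkyne built on C1 and C3. Two bonds break, C8-C3 and C9-C1, and these are the two links between the alkyne unit and the furan unit. No new bond joins atoms that were unconnected on the left. The other changes are changes of bond multiplicity. C1-C3, a double bond on the left, is a triple bond on the right. C8-C4 and C7-C9, single on the left, are double on the right, and C4-C7, double on the left, is single on the right. The one group that is changed is the substituent on C1: 3,5-difluorophenyl in one member, tert-butyl in the other. On the left-hand side it sits directly on C1, one end of the breaking bond C9-C1. On the right-hand side it sits on the same atom, now an end of the alkyne.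

A difference of 1.0 kcal/mol or less is too close to call; above that, the lower reaction energy is the more negative or less positive one; neither the kind of energy nor the level changes: each number is an electronic reaction energy at B3LYP-D3(BJ)/def2-SVP; both reaction energies are defined alike: the difference between the separate, relaxed molecules of the two sides, with the left-hand side subtracted; reactants and products keep their gas-phase structures, and the solvent model is applied to these in a single-point calculation.

The 3,5-difluorophenyl member's reaction energy in the gas phase amounts to 13.0 kcal/mol, the tert-butyl member's to 11.5 kcal/mol; the two differ by 1.5 kcal/mol, with the tert-butyl member the lower.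

In a conductor-like polarizable continuum model of acetonitrile, 13.2 kcal/mol is computed as the reaction energy of the 3,5-difluorophenyl member, 11.0 kcal/mol as that of the tert-butyl member; the tert-butyl member's reaction energy is the lower of the two, by 2.2 kcal/mol.

The difference, the tert-butyl member's reaction energy less the 3,5-difluorophenyl member's, is what a formal exchange would cost or give: the tert-butyl member's reaction forwards together with the 3,5-difluorophenyl member's backwards.

As the medium changes, the 3,5-difluorophenyl member's reaction energy shifts by +0.2 kcal/mol, the tert-butyl member's by -0.5 kcal/mol; that takes the difference from -1.5 kcal/mol to -2.2 kcal/mol: a change of 0.7 kcal/mol.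

Within the class (202 counted pairs from 157 reactions), a reaction energy shifts by 1.0 kcal/mol in the median, a difference by 0.4 kcal/mol (sizes only); eight in ten differences change by 0.8 kcal/mol at most; 108 pairs can be ranked in the gas phase, and in the conductor-like model of acetonitrile the ranking is unchanged in 99, reversed in none and lost, as too close, in 9; this pair is part of that count.

On a further pair from this class, carry the difference in the gas phase over unchanged; eight times out of ten the difference in the conductor-like model of acetonitrile lies within 0.8 kcal/mol of that; the lower member stays the lower in 99 of 108 pairs that can be ranked; for a single reaction energy the median shift is 1.0 kcal/mol, two times the difference's 0.4 kcal/mol or more; the counts compare one setting with the other and give no verdict on the continuum model.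

This pair's own difference changes by 0.7 kcal/mol between the two settings, within the rule's 0.8 kcal/mol; in the gas phase as in the conductor-like model of acetonitrile, the lower reaction energy belongs to the tert-butyl member.

How often such an estimate holds was counted on some computed cases of the class; for further cases it may hold less often.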